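Which bonds change in `C/[CH:1]=[C:6](O)\N=[C:2](\N)[O:3]N>>C[CH:1]([O:3]N)[C:6]1(O)N=[C:2]1N`, and between which atoms?

The ring of atoms in which the bonds change has four members at the saddle point: C1, C6, C2 and O3. The steps classed with this one are steps that start from one molecule, taken from a public data set and computed anew; they share one pattern of bonds with it: a carbon-carbon bond forms, a carbon-oxygen bond forms, a carbon-oxygen bond breaks and a carbon-carbon double bond becomes a single bond. Of a structure only the changing bonds, and which of them have an atom in common, decide on membership; 10 non-hydrogen atoms is the largest member's size.

The reactant is an open chain. C1 bears a methyl group and a hydrogen, and it is doubly bonded to C6. C6 bears a hydroxyl group and a nitrogen, and that nitrogen is doubly bonded to C2. C2 bears an amino group and O3, and O3 bears a second amino group. C2 and C6 are linked through the nitrogen alone, with no direct bond between them in the reactant.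

Two bonds form in this step. C2-C6 forms between the two carbons on either side of the nitrogen. C1-O3 forms at the opposite edge of the four atoms. C2-O3 breaks, so O3 is bound to C1 in place of C2. C6-C1 drops to a single bond.

The product has a new three-membered ring of C2, C6 and the nitrogen between them. Outside this ring, C6 bears the hydroxyl group and C1, and C2 bears the amino group. C1 now bears O3 and its amino group.

Measured from the minimum at the reactant end of the path, the two barriers share one level, B3LYP-D3(BJ)/def2-SVP in the gas phase, which also gave geometries and harmonic frequencies; in this class one molecule passes through the saddle point. At absolute zero the vibrations still hold energy, the zero-point energy; its change up to the saddle point corrects the electronic barrier. This step's barrier goes from 87.9 kcal/mol in electronic energy to 85.0 kcal/mol with zero-point energy: by -2.9 kcal/mol. Over 120 counted steps of the class: a median correction of -2.5 kcal/mol, -3.4 kcal/mol to -1.7 kcal/mol for four in five; this step's correction lies inside that range. With only the electronic barrier of a further step in hand: take off 2.5 kcal/mol, keep 0.9 kcal/mol as margin; at least four of five counted steps lay inside. The rule's answer for this step is 85.4 kcal/mol, the calculated barrier 85.0 kcal/mol; they part by 0.4 kcal/mol: inside the margin.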